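In `CCC[C:9](/[CH:1]=[N:8]/C)=[N+:7]=[N-:2]>>CCC[c:9]1[cH:1][n:8](C)[n:2][n:7]1`, the diazo carbon C9 carries a propyl chain and the imine carbon C1. C1 bears one hydrogen and is doubly bonded to N8, and N8 bears a methyl group. On its other side, C9 is doubly bonded to N7, and N7 is doubly bonded to N2 as drawn, with the formal positive charge on N7 and the formal negative charge on N2. Read from end to end, the reacting part of the molecule is an open chain of five atoms: N2, N7, C9, C1 and N8. Each end of that chain is a nitrogen; N8 bears the methyl group, and N2 bears no substituent at all.

The product is a five-membered ring of two carbons and three nitrogens, and it contains no formal charges. Nothing enters and nothing leaves, so the step is the isomerisation of one molecule. C9 keeps the propyl chain, C1 keeps its hydrogen and N8 keeps its methyl group.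

What has to change to turn the chain into the ring? The two ends have to meet: N8-N2 forms, and this new bond closes the ring. N8-C1 drops to a single bond, and C1-C9 gains double-bond character, which shifts the double bond of the imine one position along the chain. N7 stays bonded to N2 and to C9, with N7-C9 dropping to a single bond in the Kekulé form. The ring as drawn runs C9, C1, N8, N2, N7 and back to C9, so N8 ends up with three neighbours: C1, N2 and the methyl carbon. The step is thus a closure of the imine nitrogen N8 onto the terminal diazo nitrogen N2. How high is the barrier to that closure?

Energies are electronic, at B3LYP-D3(BJ)/def2-SVP; the barrier is counted from the minimum at the reactant end of the path; each number in a solvent rests on single points at the gas-phase geometries and is set against the gas phase; 0.5 kcal/mol or less counts as about the same. For this ring closure the calculation finds a barrier of 7.8 kcal/mol in the gas phase. For acetonitrile, the conductor-like model raises the barrier by 0.3 kcal/mol; SMD lowers it by 0.3 kcal/mol: both count as about the same as in the gas phase. For toluene, the conductor-like model raises the barrier by 0.2 kcal/mol; SMD lowers it by 0.5 kcal/mol: both count as about the same as in the gas phase. Acetonitrile and toluene leave the barrier about where the other does, 0.1 kcal/mol apart, both in the conductor-like model. Charges are IAO charges. The labelled atoms are C1, N2, N7, N8 and C9, the two carbons and three nitrogens of the chain as drawn; N8-N2 forms at them, and C1-C9, N8-C1 and N7-N2 change in bond order. At the transition state the labelled atoms bear 0.24 e less charge, signs aside, than at the reactant end of the path. Take 100 steps computed alike whose labelled atoms bear over 0.10 e less charge, signs aside, at the transition state: acetonitrile in the conductor-like model lowers the barrier in 31 of them, leaves it about the same in 36 and raises it in 33; this step is among the 36 with about the same barrier; in SMD acetonitrile leaves this step's barrier about the same.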